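`C1CC1[N+:6](=[CH2:3])[O-:5].C[C:2]([N+](=O)[O-])=[CH2:1]>>C[C@@:2]1([N+](=O)[O-])[CH2:3][N:6](C2CC2)[O:5][CH2:1]1`

`CC[N+:6](=[CH2:3])[O-:5].C[C:2]([N+](=O)[O-])=[CH2:1]>>CC[N:6]1[CH2:3][C@:2](C)([N+](=O)[O-])[CH2:1][O:5]1`

The two reactions shown share their class: either one, taken from left to right as drawn, is a 1,3-dipolar cycloaddition of a nitrone to an alkene.

One thing separates the two drawings: N6 carries a cyclopropyl ring in the cyclopropyl member and an ethyl group in the ethyl member. On the left of each arrow stand two molecules. One is the nitrone, with the methylene end C3 doubly bonded to N6 and with O5 on N6; N6 carries the positive charge and O5 the negative one. The other is the alkene, with the methylene end C1 doubly bonded to C2, and C2 bearing a methyl and a nitro group. On the right of each arrow stands one molecule, with a ring of five atoms running C2, C3, N6, O5, C1 and back to C2. Two bonds form in both members: C3-C2 and O5-C1. C3-N6 drops to a single bond, and C2-C1 drops to a single bond. On the right-hand side N6 and O5 are neutral. The changed group sits directly on N6 on both sides of the arrow, and N6 is an atom whose bonds change: on the left it is doubly bonded to C3, and on the right it is a ring nitrogen between C3 and O5. The atoms of the group itself take part in none of these bond changes.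

Which member has the lower, that is the more negative, reaction energy is said only for differences above 1.0 kcal/mol; the four numbers rest on the structures optimised at B3LYP-D3(BJ)/def2-SVP, on which the harmonic frequencies are computed at the same level; either member's reaction energy is a difference between the separate, relaxed molecules of the two sides: right-hand side less left-hand side; neither the level nor the medium changes: each number is a reaction energy at B3LYP-D3(BJ)/def2-SVP in the gas phase; each free energy is that of ideal gases at 1 atm and 298.15 K; where two molecules become one, the free motion of two is traded for vibration in one, and the entropy so lost puts the reaction energy in free energy above the electronic one.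

In electronic energy the cyclopropyl member shows a reaction energy of -29.8 kcal/mol, the ethyl member one of -29.5 kcal/mol, 0.3 kcal/mol from each other: no lower member is named.

The cyclopropyl member has a reaction energy of -13.3 kcal/mol in free energy, the ethyl member one of -12.0 kcal/mol: a difference of 1.3 kcal/mol, and the cyclopropyl member lies lower.

The ethyl member's reaction energy less the cyclopropyl member's equals the energy of an exchange on paper, in which the ethyl member's reaction runs forwards and the cyclopropyl member's backwards.

From electronic energy to free energy, +16.5 kcal/mol is the shift of the cyclopropyl member's reaction energy and +17.5 kcal/mol that of the ethyl member's; that takes the difference from +0.3 kcal/mol to +1.3 kcal/mol: a change of 1.0 kcal/mol.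

The count for this class covers 286 pairs built from 353 reactions: the median shift of a reaction energy is 17.5 kcal/mol in size, the median change of a difference 0.5 kcal/mol; eight in ten differences change by 1.0 kcal/mol or less; ranking is possible in electronic energy for 195 pairs: in free energy the ranking comes out the same in 174, opposite in none, too close to call in 21; the pairs counted for the class include this pair.

If a pair is a new one of this class, the difference in free energy can be put equal to the one in electronic energy, a rule that is off by 1.0 kcal/mol or less eight times out of ten; of the 195 ranked pairs the ranking survives in 174; for a single reaction energy the median shift is 17.5 kcal/mol: at least twice a difference's 0.5 kcal/mol; what is measured is the change of the kind of energy, not the error of the harmonic treatment.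

Held against that rule, this pair's difference changes by 1.0 kcal/mol, within the rule's 1.0 kcal/mol; in electronic energy no lower member can be named, while in free energy the cyclopropyl member lies lower.

How often such an estimate holds was counted on some computed cases of the class; for further cases it may hold less often.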